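The methyl member: `C[C:9](C)=[C:6]=O.C[C:5]#[CH:2]>>C[C:9]1(C)[C:6](=O)[C:5](C)=[CH:2]1`
The 2-furyl member: `C[C:9](C)=[C:6]=O.c1coc([C:5]#[CH:2])c1>>C[C:9]1(C)[C:6](=O)[C:5](c2ccco2)=[CH:2]1`
One class holds both reactions shown: taken from left to right as drawn, either one is a [2+2] cycloaddition of a ketene with an alkyne to a cyclobutenone.

The two reactions part at one group, the one on C5: a methyl group in the methyl member, a 2-furyl group in the 2-furyl member. On the left-hand side of each stand two molecules. One is the same ketene in both, `C[C:9](C)=[C:6]=O`, with two methyl groups on C9 and the oxygen on C6. The other is a terminal alkyne, with C2 at its open end and C5 carrying the group: `[CH:2]#[C:5]C` in the methyl member, `[CH:2]#[C:5]c1ccco1` in the 2-furyl member. On the right-hand side stands one molecule with a four-membered ring, `C[C:5]1=[CH:2][C:9](C)(C)[C:6]1=O` in the methyl member and `C[C:9]1(C)[CH:2]=[C:5](c2ccco2)[C:6]1=O` in the 2-furyl member. Its ring atoms are C9, C6, C5 and C2. Two bonds are new in both reactions: C9-C2 forms and C6-C5 forms. C9-C6 drops to a single bond, and C5-C2 drops to a double bond. In each member the changed group sits directly on C5, one of the atoms whose bonds change: on an alkyne carbon on the left-hand side, on a ring carbon double-bonded to C2 on the right-hand side.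

Which member has the lower, that is the more negative, reaction energy is said only for differences above 1.0 kcal/mol; the same structures, optimised at B3LYP-D3(BJ)/def2-SVP, are used for both kinds of energy, and the harmonic frequencies come from that level; only the kind of energy changes; level and medium stay B3LYP-D3(BJ)/def2-SVP and the gas phase; for both members the reaction energy is taken between the separate, relaxed molecules of the two sides, right-hand side less left-hand side; the conditions behind a free energy are an ideal gas at 1 atm for each molecule, and 298.15 K; two molecules end as one in both reactions: translation and rotation are given up for vibration, a loss of entropy that the free energy counts and the electronic energy does not. The methyl member's reaction energy in electronic energy amounts to -44.7 kcal/mol, the 2-furyl member's to -48.7 kcal/mol: a difference of 4.0 kcal/mol, and the 2-furyl member lies lower. In free energy the methyl member shows a reaction energy of -29.2 kcal/mol, the 2-furyl member one of -31.9 kcal/mol; the difference comes to 2.7 kcal/mol, and the lower value belongs to the 2-furyl member. The 2-furyl member's reaction energy less the methyl member's equals the energy of an exchange on paper, in which the 2-furyl member's reaction runs forwards and the methyl member's backwards. The methyl member's reaction energy shifts by +15.5 kcal/mol between electronic energy and free energy; the 2-furyl member's shifts by +16.8 kcal/mol; the difference was -4.0 kcal/mol and becomes -2.7 kcal/mol: a change of 1.3 kcal/mol. In this class, where 83 pairs of 74 reactions are counted, 0.7 kcal/mol is the median size of a difference's change, 15.9 kcal/mol that of a reaction energy's shift; in eight pairs out of ten the change is 1.4 kcal/mol or less; a lower member can be named in electronic energy in 77 pairs: in free energy the same member is lower in 70, the other in none, and the call is too close in 7; this pair was itself counted for the class. In the case of one more pair from this class, the difference in free energy can be put equal to the one in electronic energy, a rule that is off by 1.4 kcal/mol or less eight times out of ten; in 70 of the 77 ranked pairs the lower member stays the same; one reaction energy alone shifts by 15.9 kcal/mol in the median, at least double the 0.7 kcal/mol of a difference; the 1.4 kcal/mol reflects how the differences scatter, not how accurate the harmonic treatment is. Held against that rule, this pair's difference changes by 1.3 kcal/mol, within the rule's 1.4 kcal/mol; the ranking is the same both times: the 2-furyl member lies lower in electronic energy and in free energy.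

How often such an estimate holds was counted on some computed cases of the class; for further cases it may hold less often.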